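On seeing `CC[C:6](=[O:4])[CH:10]=[C:1]=[O:8].C[C:7](C(F)(F)F)=[O:3]>>CC[C:6]1=[CH:10][C:1](=[O:8])[O:3][C@:7](C)(C(F)(F)F)[O:4]1`, the forecaster thought the chain from O4 through C6 and C10 to C1 would act as a four-atom unit and the ketone carbonyl as the two-atom partner. As drawn, from left to right, this step is a [4+2] cycloaddition of an alpha-oxoketene with a carbonyl compound to a 1,3-dioxin-4-one. Partner A is `CC[C:6](=[O:4])[CH:10]=[C:1]=[O:8]`, which bears C1, O4, C6, O8 and C10, and partner B is `C[C:7](=[O:3])C(F)(F)F`, which bears O3 and C7.

A reading of the two sides of the drawing fixes what has to change. O4-C7 and C1-O3 form as new bonds. C7-O3 and O4-C6 each drop to a single bond, C10-C1 drops to a single bond as well, and C6-C10 rises to a double bond. The ring of the product as drawn has six atoms, two of them oxygen. What remains open from the drawing alone is how the two new bonds share the work and how high the barrier is.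

C1 stands between two cumulated double bonds. The forecaster reasoned that this carbon should be strongly electrophilic. It reasoned that O3 should act as the nucleophilic end of its carbonyl. The forecaster expected C1-O3 to lead and to be the more advanced bond at the transition state. O4-C7 was expected to pair a weakly nucleophilic carbonyl oxygen with the ketone carbon C7. C7 carries the trifluoromethyl group. The forecaster argued that this group should make C7 unusually electrophilic and pull the second bond along. Even so, the forecaster expected C1-O3 to be clearly shorter than O4-C7. The forecaster reasoned that partner A should be a reactive, high-energy species and that partner B should be activated. It concluded that the barrier above the complex of the two partners should reflect that reactivity. The forecaster pictured a transition state midway along the path, with one bond well formed and the other still long.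

The calculation locates a saddle point with a single imaginary frequency of 208i cm-1. What follows is electronic energy at ωB97M-V/def2-TZVP on geometries from B3LYP-D3(BJ)/def2-SVP in the gas phase wherever nothing else is named, with each barrier counted from the complex of the two partners. With the saddle point and the minima on both sides kept as optimised at B3LYP-D3(BJ)/def2-SVP, the barrier in electronic energy above the complex of the two partners in the gas phase comes to 5.2 kcal/mol at B3LYP-D3(BJ)/def2-SVP, 6.7 kcal/mol at B3LYP/6-31G(d), 8.6 kcal/mol at M06-2X/6-31G(d), 6.0 kcal/mol at PBE0-D3(BJ)/def2-TZVP and 8.8 kcal/mol at ωB97M-V/def2-TZVP. The blind forecast of 13.0 kcal/mol for the barrier in electronic energy above the complex of the two partners at ωB97M-V/def2-TZVP//B3LYP-D3(BJ)/def2-SVP in the gas phase was 4.2 kcal/mol too high.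

The path as a whole comes to a reaction energy of -24.3 kcal/mol in electronic energy between the minima at the two ends of the path at ωB97M-V/def2-TZVP//B3LYP-D3(BJ)/def2-SVP in the gas phase. Each molecule pays for its own deformation on the way to the saddle point. The electronic distortion energy of partner B at B3LYP-D3(BJ)/def2-SVP in the gas phase, 6.3 kcal/mol, is smaller than that of partner A, 12.6 kcal/mol. Opposed to that stands an electronic interaction energy of -23.3 kcal/mol between the two distorted partners at the transition state at B3LYP-D3(BJ)/def2-SVP in the gas phase. On the orbital side, the gap from the HOMO of partner B to the LUMO of partner A at B3LYP-D3(BJ)/def2-SVP, 6.2 eV, is larger than the gap from the HOMO of partner A to the LUMO of partner B at B3LYP-D3(BJ)/def2-SVP, 5.4 eV.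

The geometry of the saddle point comes next. The optimised structure has an O4-C7 distance of 2.02 Å at the transition state. The forecast of 2.05 Å for O4-C7 was 0.03 Å too long, which counts as a hit. The other new bond stands at a C1-O3 distance of 2.04 Å. The forecast of 1.85 Å for C1-O3 was 0.19 Å too short. In the finished ring the same two bonds measure an O4-C7 distance of 1.42 Å at the product end of the path and a C1-O3 distance of 1.39 Å.

For the bonding at the saddle point itself, bond orders are Wiberg bond orders in the IAO basis, at B3LYP-D3(BJ)/def2-SVP. The two new bonds carry O4-C7 with a bond order of 0.26 at the transition state and C1-O3 with a bond order of 0.23. Among the bonds already present in the two molecules, the structure has C6-C10 with a bond order of 1.24, O4-C6 with a bond order of 1.56 and C7-O3 with a bond order of 1.60. O4-C7 has covered 27% of the way to its product bond order, and C1-O3 has covered 24% of the way to its product bond order. The remaining question is where the saddle point lies along the path. The two forming bonds have made 25% of their change in bond order on average. The blind forecast that the transition state would be central does not hold: the saddle point is early.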